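What has to be known first is what is drawn: `c1c(c(C#N)c([S:9][CH:7](C)C)s1)-c1ccc(Cl)cc1.c1ccc2C(=O)[N:1]([O:5])C(c2c1)=O>>c1(c(-c2ccc(Cl)cc2)csc1[S:9][C:7](C)C)C#N.c12c(C([N:1](C1=O)[OH:5])=O)cccc2`. The forecaster thought that the oxygen radical of the phthalimide oxyl would abstract the tertiary hydrogen H7 from C7 of the substrate.

What would make that hydrogen easy to take? The forecaster pictured S9 as the key activating group, since its lone pair should stabilise the radical developing on C7. The two methyl groups should add stabilisation of their own. The thienyl ring with its cyano group was thought to weaken the donation from sulfur slightly. The forecaster judged that H7-O5 would be only moderately strong and that the step would have next to no driving force.

Where should the transition state lie, then? The forecaster argued that so small a driving force should give a roughly central transition state. It expected C7-H7 to be clearly stretched and H7-O5 to be the shorter of the two, since a partial bond to oxygen should be shorter than one to carbon at the centre.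

How high should the climb be? The forecaster judged the intrinsic barrier for transfer between carbon and oxygen moderate and this oxyl a fairly sluggish abstractor. It expected loss of zero-point energy in the stretching mode to lower the electronic barrier somewhat. It also expected the free energy to add a penalty for tightening the association of the two partners.

As drawn, the step is a hydrogen atom transfer to the phthalimide N-oxyl radical. Behind both energies and geometries stands OrbMol v2 (a neural network potential). The potential approximates ωB97M-V/def2-TZVPD. A small network trained on similar steps at the potential's target DFT level corrected the electronic energies. The measure is gas-phase free energy (298 K and 1 atm, low modes treated after Grimme), from the complex of the two partners.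

How high, then, is the step? The calculation arrives at an activation barrier of 22.1 kcal/mol. The blind forecast of 12.0 kcal/mol for the barrier was 10.1 kcal/mol too low. The barrier counts from one conformer and arrangement of the partners, and a lower one may exist.

And what separates the two sides of the step? Next comes an energy of reaction of 11.2 kcal/mol, from the first minimum to the last, where the products remain together as one complex. At this level, and from complex to complex, the step lies further uphill than the forecast of next to no driving force suggested.

With the energies in hand, the geometry needs checking bond by bond. What do the bonds next to the reacting atoms show? On the sulfur side of C7, the structures have C7-S9 measuring 1.84 Å in the path's first minimum, C7-S9 at 1.77 Å at the transition state and C7-S9 at 1.74 Å at the product end of the path. The oxyl side has N1-O5 measuring 1.25 Å at the start of the path, N1-O5 at 1.32 Å at the saddle point and N1-O5 at 1.36 Å at the product end.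

The bonds that carry the hydrogen remain. C7-H7 breaks in this step. What are its lengths on the reactant side and at the transition state? The optimised geometries show C7-H7 measuring 1.09 Å at the start of the path and C7-H7 at 1.29 Å in the transition structure. The forecast of 1.29 Å for C7-H7 proved right to the printed digit.

H7-O5 forms in this step, and the same question applies to it. The computed geometries give an H7-O5 distance of 0.98 Å at the product end of the path and H7-O5 at 1.24 Å at the transition state. The forecast of 1.21 Å for H7-O5 lay 0.03 Å too short. The correction enters the electronic energy only, and the thermal terms are the potential's own.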